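`Clc1ccc([C:7]#[N+:4][S-:6])cc1.CO[CH:5]=[CH2:2]`

C7-C5 and S6-C2 have to be made, and C7-N4 and C5-C2 have to change their order, in `Clc1ccc([C:7]#[N+:4][S-:6])cc1.CO[CH:5]=[CH2:2]>>CO[C@H:5]1[C:7](c2ccc(Cl)cc2)=[N:4][S:6][CH2:2]1`. As drawn, from left to right, this step is a 1,3-dipolar cycloaddition of a nitrile sulfide to an alkene.

What are you looking at on the left? One molecule, `[S-:6][N+:4]#[C:7]c1ccc(Cl)cc1`, holds a chain of three atoms: C7, N4 and S6. C7 is triple-bonded to N4, N4 carries the formal plus charge, and S6, at the end of the chain, carries the formal minus charge. C7 also bears a phenyl ring, and that ring has a chlorine atom para to C7. The other molecule, `[CH2:2]=[CH:5]OC`, is an alkene with a methoxy group. Its double bond joins C5 and C2. C5 bears the methoxy group and one hydrogen, and C2 is a methylene end with two hydrogens.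

Which end meets which? As drawn, C7, the carbon with the phenyl ring, pairs with C5, the carbon with the methoxy group. S6 pairs with C2, the methylene end. And what becomes of the old multiple bonds? C5-C2 drops to a single bond. C7-N4, a triple bond on the left, is drawn as a double bond on the right. Does any atom leave? None does: every atom of both molecules stands in the product.

What is new in `CO[C@@H:5]1[CH2:2][S:6][N:4]=[C:7]1c1ccc(Cl)cc1`? A five-membered ring of C5, C7, N4, S6 and C2, drawn with no formal charges. Sulfur now links N4 to the methylene carbon, and C5, with its methoxy group and hydrogen, is a stereocentre, drawn as one configuration.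

B3LYP-D3(BJ)/def2-SVP, gas phase, for energies, geometries and harmonic frequencies alike; in this class two molecules meet at the saddle point, and both barriers count from the separated molecules. Added here is the change in zero-point energy, the energy that a molecule's vibrations keep even at absolute zero. This reaction's barrier: 7.8 kcal/mol in electronic energy, 8.5 kcal/mol with zero-point energy; the correction is +0.7 kcal/mol. In the 491 reactions counted for this class the median correction is +1.0 kcal/mol, four in five from +0.7 kcal/mol to +1.3 kcal/mol. Adding 1.0 kcal/mol to the electronic barrier of each of these reactions gave the one with zero-point energy to within 0.3 kcal/mol in at least four cases in five: the margin to keep. 7.8 kcal/mol plus 1.0 kcal/mol makes 8.8 kcal/mol; computed: 8.5 kcal/mol; the gap, 0.3 kcal/mol, lies inside the margin.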